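How close does a forecast made from the structures alone come to the calculated barrier and transition state of this step?

Take it from the beginning. The forecaster could see the two structures, the bonds that change, the level and the medium. It could not see a single number of the calculation. Here is what it had in front of it, and you can read it the same way: `Fc1cc(F)cc(/[CH:6]=[CH:8]/[CH2:5][B:1](Cl)Cl)c1>>Fc1cc(F)cc([C@H:6]([CH:8]=[CH2:5])[B:1](Cl)Cl)c1`.

As drawn, from left to right, this step is a 1,3-borotropic shift of an allylboron compound.

Read the left side along the chain. C6 carries a phenyl ring with two fluorine atoms on it, and one hydrogen. C6 is joined to C8 by a double bond, and C8 is joined to the methylene carbon C5. C5 carries the boron atom B1, and B1 carries two chlorines. On the right side, B1 sits on C6, which is now saturated: it bears the ring, one hydrogen, B1 and C8. C5 has become the end of a terminal double bond. So B1-C6 forms and B1-C5 breaks, while C5-C8 rises to a double bond and C8-C6 drops to a single bond.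

Now the forecaster's reasoning. The forecaster pictured a transition state with boron bridging C5 and C6. It reasoned that the two chlorines would leave boron strongly electrophilic and would lower the cost of that bridged structure. The aryl ring was expected to work against the step, because its conjugation with the C8-C6 double bond would be lost in the product. The forecaster concluded that the product should lie uphill of the reactant. It thought the fluorines would do little to help at the benzylic carbon. The forecaster expected the lost conjugation to push the barrier above that of the same step without the aryl ring. From an uphill step the forecaster inferred a transition state shifted toward the product side. B1-C5 was expected to be clearly stretched at that point. The forecaster expected B1-C6 to be the longer of the two bonds there, since it judged the bridging to be asymmetric. The forecaster judged the transition state late overall.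

Keep those items apart, and take them one at a time against the calculation. The first thing to settle is how high the climb goes.

The level is ωB97M-V/def2-TZVP//B3LYP-D3(BJ)/def2-SVP in the gas phase and the energies are given in electronic energy, unless something else is named; a barrier is counted from the reactant at its lowest located minimum.

Keeping the structures of the saddle point and of the minima on both sides as B3LYP-D3(BJ)/def2-SVP gave them, the barrier in electronic energy above the reactant at its lowest located minimum in the gas phase is 26.2 kcal/mol at B3LYP-D3(BJ)/def2-SVP, 26.0 kcal/mol at B3LYP-D3(BJ)/6-31G(d), 27.7 kcal/mol at B3LYP-D3(BJ)/def2-TZVP, 20.6 kcal/mol at PBE0-D3(BJ)/def2-SVP and 22.6 kcal/mol at ωB97M-V/def2-TZVP.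

The blind forecast of 22.0 kcal/mol for the barrier in electronic energy above the reactant at its lowest located minimum at ωB97M-V/def2-TZVP//B3LYP-D3(BJ)/def2-SVP in the gas phase lies 0.6 kcal/mol under the calculated value and counts as a hit.

For the step as a whole, the calculation has a 4.6 kcal/mol reaction energy in electronic energy between the separate, relaxed molecules of the two sides at ωB97M-V/def2-TZVP//B3LYP-D3(BJ)/def2-SVP in the gas phase.

Next comes the geometry, beginning with the bond that breaks. The left-hand structure shows a B1-C5 distance of 1.57 Å at the reactant end of the path. Next to that stands a B1-C5 distance of 1.89 Å at the transition state.

The forecast of 2.05 Å for B1-C5 is 0.16 Å longer than the calculated value.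

Turn now to the bond that forms. The right-hand structure shows a B1-C6 distance of 1.58 Å at the product end of the path. Beside it the calculation places a B1-C6 distance of 1.76 Å at the transition state.

The forecast of 2.15 Å for B1-C6 is 0.39 Å longer than the calculated value. The forecast that B1-C6 would be the longer of the two bonds at the transition state does not hold: it is the shorter.

That leaves the look of the transition state, and for this we need a measure of how far each bond has travelled, which distances alone do not give.

By bond order is meant the Wiberg bond order in the IAO basis, by charge the IAO charge, at B3LYP-D3(BJ)/def2-SVP.

As for the route itself, the path runs in one stage. The transition state carries a bond order of 0.62 for B1-C6 at the transition state and a bond order of 0.52 for B1-C5. Along the carbon chain, the calculation has a bond order of 1.35 for C5-C8 and a bond order of 1.17 for C8-C6.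

Now set those values against the two ends of the path, for the bonds to boron. B1-C6 has covered 65% of the way to its product bond order, and B1-C5 has covered 48% of the way to its product bond order.

B1-C6 is further along than B1-C5 at the transition state.

On average the two forming and breaking bonds stand at 56% of their change in bond order at the transition state.

The blind forecast that the transition state would be late does not hold: the transition state is central.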